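Notes to self, starting with what hangs on the reacting atoms: `C[C:5](C(F)(F)F)=[CH2:4].FC(F)(F)[C:9](=[O:8])[O:6][OH:2]>>C[C@:5]1(C(F)(F)F)[CH2:4][O:2]1.FC(F)(F)[C:9]([OH:8])=[O:6]`. The step drawn here, read from left to right, is an epoxidation of an alkene by a peracid (the Prilezhaev reaction).

On the alkene, C5 carries a methyl group and a trifluoromethyl group and bears no hydrogen. Its partner across the double bond, C4, is a methylene end with two hydrogens. On the peracid, C9 carries a second trifluoromethyl group, a double bond to O8 and a single bond to O6. O6 is joined to O2, and O2 holds H2. The oxygen that ends up on the alkene carbons is O2, the outer oxygen of the peroxy chain, and the one bound to C9 stays there.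

One product is an epoxide, a three-membered ring of two carbons and one oxygen. Its ring oxygen is O2, and C5 is drawn as a stereocentre with one configuration. The other product is trifluoroacetic acid, where C9 bears the hydroxyl oxygen O8, which now holds the former H2, and a double bond to O6.

New on the product side are C4-O2 and C5-O2, which close the ring, and H2-O8. Gone are O2-O6 and O2-H2. H2 passes from O2 to O8. C4-C5 drops to a single bond, O6-C9 rises to a double bond, and C9-O8 drops to a single bond.

Both levels are run on one set of geometries, from B3LYP-D3(BJ)/def2-SVP; all energies are electronic energies in the gas phase; each reaction energy is taken between the separate, relaxed molecules of the two sides. This step's reaction energy is -51.4 kcal/mol at B3LYP-D3(BJ)/def2-SVP and -48.2 kcal/mol at B3LYP-D3(BJ)/def2-TZVP: a shift of +3.2 kcal/mol. In this class, with 503 steps counted, the shift has its median at +2.8 kcal/mol; +2.3 kcal/mol to +3.4 kcal/mol holds eight of ten; this step, one of those counted, lies inside that span. On a further step of the class, the reaction energy at B3LYP-D3(BJ)/def2-TZVP is estimated as the one at B3LYP-D3(BJ)/def2-SVP plus 2.8 kcal/mol, give or take 0.6 kcal/mol, as far as that span reaches from the median; it is the shift's spread that the margin measures: how near either level comes to the true value is another matter. This step by the rule: -51.4 kcal/mol plus 2.8 kcal/mol comes to -48.6 kcal/mol, against -48.2 kcal/mol at B3LYP-D3(BJ)/def2-TZVP, 0.4 kcal/mol away, inside the margin.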